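`CC(=O)[N-:4][N+:3](C)=[CH2:8].NC(=O)[CH:9]=[CH2:6]`

Two bonds have to be made here, C8-C6 and N4-C9, and none has to be broken outright. The first partner is `CC(=O)[N-:4][N+:3](C)=[CH2:8]`. Its methylene carbon C8 is drawn with a double bond to the positively charged N3, and N3 is bonded to the negatively charged N4, which carries an acetyl group. The second partner is acrylamide, `NC(=O)[CH:9]=[CH2:6]`, with the terminal methylene C6 and, next to the amide carbonyl, the carbon C9. In the product `CC(=O)[N:4]1[N:3](C)[CH2:8][CH2:6][C@H:9]1C(N)=O` the atoms N4, N3, C8, C6 and C9 make up a saturated five-membered ring, with the amide group on the carbon beside the acylated nitrogen.

Reading the drawings against each other gives the rest of the bookkeeping. C8-N3 drops to a single bond. C6-C9 drops to a single bond as well. The formal charges on N3 and N4 are gone in the product, and C9 has become a stereocentre. The calculated pathway is the endo one, with acrylamide in its s-cis form.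

That leaves the questions a drawing cannot settle. Does the ring close in one go, or is there a stop on the way? Where along the path does the top of the hill lie? How long are the two new bonds there? How high is the hill? And how do the two new bonds stand when the ring is all but closed?

Two conventions are needed for what comes next. On energies: unless something else is named, an energy here is an electronic energy at B3LYP-D3(BJ)/def2-SVP in the gas phase, and a barrier is counted from the complex of the two partners. On bonding: by bond order is meant the Wiberg bond order in the IAO basis, by charge the IAO charge.

On the matter of a stop on the way, the path has a single stage. As for the top of the hill, the transition state lies at 31% of the stretch of the path in which the bonds change, and judged by how far the bond changes have come, the transition state is early.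

The thing to look at in the molecule at that point is the pair of gaps between the partners, one from C8 to C6 and one from N4 to C9. 31% into the stretch of the path in which the bonds change, the electronic energy at B3LYP-D3(BJ)/def2-SVP in the gas phase stands at 3.2 kcal/mol above the complex of the two partners; C8-C6 is 2.33 Å long (bond order 0.29), N4-C9 is 2.33 Å long (0.21).

For the height of the hill, the geometry's own method yields a 3.2 kcal/mol barrier in electronic energy above the complex of the two partners at B3LYP-D3(BJ)/def2-SVP in the gas phase. A single-point energy on the same structures with the second functional comes out as a 6.3 kcal/mol barrier in electronic energy above the complex of the two partners at ωB97M-V/def2-TZVP//B3LYP-D3(BJ)/def2-SVP in the gas phase.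

How does each new bond move along the path beyond the top? For the carbon-carbon bond, C8-C6 is half changed at 46% of the stretch of the path in which the bonds change. For the nitrogen-carbon bond, N4-C9 is half changed at 59% of that stretch.

What remains is the product end of the path. There the same two distances are worth reading again, now as ring bonds, next to the energy of the closing ring. 97% into the stretch of the path in which the bonds change, the electronic energy at B3LYP-D3(BJ)/def2-SVP in the gas phase stands at 38.2 kcal/mol below the complex of the two partners; C8-C6 is 1.56 Å long (bond order 0.97), N4-C9 is 1.67 Å long (0.85).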